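`N[C:7](N)=[N:6]O.C[CH2:2][CH3:8]`

Six atoms make up the ring in which everything changes: C2, H2, C7, N6, H8 and C8. The reaction is `N[C:7](N)=[N:6]O.C[CH2:2][CH3:8]>>C[CH:2]=[CH2:8].N[CH:7](N)[NH:6]O`.

What has to happen between the two drawings? Propane, `C[CH2:2][CH3:8]`, gives up two hydrogens from neighbouring carbons, and the carbon-nitrogen double bond of `N[C:7](N)=[N:6]O` takes them up. C2-H2 breaks and C8-H8 breaks. H2-C7 forms and H8-N6 forms. In the ring's remaining two bonds, C2-C8 rises to a double bond, which gives propene, and C7-N6 drops to a single bond.

Which groups sit on the reacting atoms? C7 carries two amino groups, and N6 carries a hydroxyl group. C2 is the middle carbon of propane and bears a methyl group, while C8 is a methyl carbon. The two hydrogens therefore have unlike partners on both sides, which raises the question of whether one transfer has come further than the other at the saddle point.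

The RGD1 data set gives the saddle point and the energies: electronic energies at B3LYP-D3/TZVP in the gas phase, each side as the set optimised it, each molecule on its own. Ours, on the set's geometries, are the bond orders (Wiberg, IAO basis) and the IAO charges, at B3LYP-D3(BJ)/def2-SVP. The set assigned the saddle point to this reaction with a trained classifier, and it reports no path followed from it at a DFT level.

How long are the four bonds to hydrogen there? The optimised saddle point has lengths of 1.33 Å for H2-C7 and 1.27 Å for H8-N6 and 1.39 Å for C2-H2 and 1.43 Å for C8-H8 at the transition state.

Which of the two new bonds has come further? By the bond orders, H8-N6 and H2-C7 are about equally far along at the transition state. In shares of each bond's change, H2-C7 stands at 53% of its change in bond order at the transition state, and H8-N6 stands at 57% of its change in bond order.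

What of the two breaking bonds? Here C2-H2 stands at 53% of its change in bond order, and C8-H8 stands at 59% of its change in bond order.

Have the two bonds between heavy atoms in the ring changed as well? The calculation finds a bond order of 1.34 for C2-C8 and a bond order of 1.20 for C7-N6.

Does the saddle point look like the reactants or like the products? On that question, the transition state is central, and the changes come with a synchronicity of 0.97 at the transition state.

How high is the climb? The computed answer is a 66.0 kcal/mol barrier above the separate reactants.

How do the two sides compare? Propene and `NC(N)NO` stand against the reactants with a reaction energy that comes to 27.6 kcal/mol.

And the way back? For the return of both hydrogens to propene the data set has a reverse barrier above the separate products that comes to 38.5 kcal/mol.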